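`CC[C-:1]([N+:7]#[C:9]C)[CH:4]=[C:8](C)[CH3:2]`

H2 has to leave C2 and end up on C9: in `CC[C-:1]([N+:7]#[C:9]C)[CH:4]=[C:8](C)[CH3:2]>>CC[C:1](/[N:7]=[CH:9]/C)=[CH:4]/[C:8](C)=[CH2:2]`, the bond H2-C2 breaks and the bond H2-C9 forms. The step drawn here, read from left to right, is a [1,6] shift of hydrogen from a methyl group, cis to the dipole on the far carbon of the vinyl group, to the nitrile carbon of a C-vinyl nitrile ylide, giving a 2-azatriene.

In the reactant, C1 carries the formal negative charge and N7 the formal positive charge. N7 is triply bonded to C9, which holds a methyl group and no hydrogen. C1 also bears an ethyl group and the vinyl group made of C4 and C8, and C8 holds two methyl groups, one of them C2. In the product, the formal charges are gone and C9 carries the former H2. C2 is now a methylene end: C2-C8 rises to a double bond, C8-C4 drops to a single bond, C4-C1 rises to a double bond, and N7-C9 drops to a double bond.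

How high is the saddle point between these two structures? Unless the sentence names something else, read every energy as electronic energy at ωB97M-V/def2-TZVP on geometries from B3LYP-D3(BJ)/def2-SVP in the gas phase and every barrier as measured from the reactant at its lowest located minimum. The transfer of H2 from C2 to C9 has to pass a 14.4 kcal/mol barrier in electronic energy above the reactant at its lowest located minimum at ωB97M-V/def2-TZVP//B3LYP-D3(BJ)/def2-SVP in the gas phase.

Does that height stay put when the vibrations of the molecule enter the count? Zero-point energy is the first kind to bring them in, and with it the step faces an 11.8 kcal/mol barrier in electronic energy with zero-point energy above the reactant at its lowest located minimum at ωB97M-V/def2-TZVP//B3LYP-D3(BJ)/def2-SVP in the gas phase. Counted as a shift, at B3LYP-D3(BJ)/def2-SVP in the gas phase, electronic energy with zero-point energy in place of electronic energy lowers the barrier, counted from the reactant at its lowest located minimum, by 2.6 kcal/mol. Enthalpy is the next kind, and it gives the step an 11.1 kcal/mol barrier in enthalpy above the reactant at its lowest located minimum at ωB97M-V/def2-TZVP//B3LYP-D3(BJ)/def2-SVP in the gas phase. Counted as a shift again, at B3LYP-D3(BJ)/def2-SVP in the gas phase, enthalpy in place of electronic energy lowers the barrier, counted from the reactant at its lowest located minimum, by 3.3 kcal/mol.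

What does free energy make of the same saddle point? With harmonic vibrations throughout, the step has a 12.8 kcal/mol barrier in free energy (harmonic, 1 atm) above the reactant at its lowest located minimum at ωB97M-V/def2-TZVP//B3LYP-D3(BJ)/def2-SVP in the gas phase.

Soft vibrations can be treated differently. The treatment of low modes after Grimme places the entropy of each vibration between that of a harmonic oscillator and that of a free rotor, the closer to the rotor the softer the vibration, while zero-point energy and enthalpy stay harmonic. Under that treatment the step has a 12.5 kcal/mol barrier in free energy (low modes after Grimme, 1 atm) above the reactant at its lowest located minimum at ωB97M-V/def2-TZVP//B3LYP-D3(BJ)/def2-SVP in the gas phase.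

Which numbers belong to the other standard state? For the harmonic treatment the step has a 12.8 kcal/mol barrier in free energy (harmonic, 1 M) above the reactant at its lowest located minimum at ωB97M-V/def2-TZVP//B3LYP-D3(BJ)/def2-SVP in the gas phase. For the low modes after Grimme it has a 12.5 kcal/mol barrier in free energy (low modes after Grimme, 1 M) above the reactant at its lowest located minimum at ωB97M-V/def2-TZVP//B3LYP-D3(BJ)/def2-SVP in the gas phase.

Where does the step lead once the former H2 is bonded to C9? The step shows a reaction energy of -18.9 kcal/mol in electronic energy between the minima at the two ends of the path at B3LYP-D3(BJ)/def2-SVP in the gas phase. The path closes with a reaction energy of -24.8 kcal/mol in electronic energy between the minima at the two ends of the path at ωB97M-V/def2-TZVP//B3LYP-D3(BJ)/def2-SVP in the gas phase.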